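The bonds to be made and broken are read from the labelled reaction `O/[CH:2]=[CH:8]/[C:4](=[O:9])[OH:5]>>O[CH:2]([OH:5])[CH:8]=[C:4]=[O:9]`: C2-O5 forms and C4-O5 breaks. What changes in this step is this: a carbon-oxygen bond forms, a carbon-oxygen bond breaks, a carbon-carbon single bond becomes a double bond and a carbon-carbon double bond becomes a single bond; the class of this step holds steps that start from one molecule, taken from two public data sets and computed anew, that share one pattern of such changes with it. In the steps of one class the same bonds change and the same ones share an atom; the members have at most 10 non-hydrogen atoms.

The reactant is an unsaturated carboxylic acid of three carbons. Its carboxyl carbon C4 bears the carbonyl oxygen O9, the hydroxyl oxygen O5 and the chain carbon C8. C8 carries one hydrogen and is doubly bonded to C2, the chain end, which carries one hydrogen and an unlabelled hydroxyl group. The step takes O5, with its hydrogen, from the carboxyl carbon to that chain end. C2-C8 drops to a single bond, and C4-C8 rises to a double bond. At the saddle point C2, C8, C4 and O5 form a ring of four atoms, and O9 lies outside it. The product is a ketene: C4 now bears C8 and O9, each by a double bond, and C2 is a saturated carbon with two hydroxyl groups, one of them O5, besides its hydrogen and C8.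

Gas phase, electronic energies, barriers from the minimum at the reactant end of the path; the geometries come from B3LYP-D3(BJ)/def2-SVP. The barrier of this step: 60.1 kcal/mol at M06-2X/def2-TZVP; 56.8 kcal/mol at ωB97M-V/def2-TZVP; the move, -3.3 kcal/mol. Of its class 302 steps are computed alike: for them that move has a median of -3.6 kcal/mol, and eight of ten lie between -4.7 kcal/mol and -2.9 kcal/mol: this step lies inside that span. A next step of this class computed alike: its barrier at M06-2X/def2-TZVP plus the class's median, give or take 1.1 kcal/mol, is what to expect at ωB97M-V/def2-TZVP: it held in eight of ten or more of these steps. This step's own two misses: 3.3 kcal/mol with nothing added, 0.3 kcal/mol with the median added (56.5 kcal/mol against 56.8 kcal/mol); the second is within the allowance. This step is itself among the 302 steps counted.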